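The ring of `O=[C:3]1[CH2:8][CH2:1][C@H:6]1F` has four atoms. C3 carries the carbonyl oxygen, C6 next to it carries the fluorine, and C8 and C1 are the two methylene carbons. The bonds C6-C1 and C8-C3 break, C6-C3 rises to a double bond, and C1-C8 rises to a double bond. The products are `O=C=CF` and `C=C`.

As drawn, from left to right, this step is a [2+2] cycloreversion of a cyclobutanone to a ketene and an alkene.

How high should the climb be? The forecaster reasoned that the tension of the small ring would help. It argued that the orbital-symmetry demands of a thermal four-centre split would keep the cost up. It thought that the fluorine on C6 should ease the passage somewhat against the parent cyclobutanone.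

And what should the overall balance be? The forecaster reasoned that breaking two carbon-carbon single bonds would cost more than the two new pi bonds would return. It judged that opening the ring and the fluorine on the ketene carbon would soften this, and that the split would remain uphill in electronic energy, but it was mistaken about the fluorine, which destabilises a ketene.

Unless something else is named, an energy here is an electronic energy at ωB97M-V/def2-TZVP on geometries from B3LYP-D3(BJ)/def2-SVP in the gas phase, and a barrier is counted from the reactant at its lowest located minimum. The ring cleavage meets a barrier in electronic energy above the reactant at its lowest located minimum at ωB97M-V/def2-TZVP//B3LYP-D3(BJ)/def2-SVP in the gas phase that comes to 59.8 kcal/mol. The blind forecast of 55.0 kcal/mol for the barrier in electronic energy above the reactant at its lowest located minimum at ωB97M-V/def2-TZVP//B3LYP-D3(BJ)/def2-SVP in the gas phase was 4.8 kcal/mol too low.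

The balance of the step is a reaction energy of 44.0 kcal/mol in electronic energy between the separate, relaxed molecules of the two sides at ωB97M-V/def2-TZVP//B3LYP-D3(BJ)/def2-SVP in the gas phase. The blind forecast of 18.0 kcal/mol for the reaction energy in electronic energy between the separate, relaxed molecules of the two sides at ωB97M-V/def2-TZVP//B3LYP-D3(BJ)/def2-SVP in the gas phase was 26.0 kcal/mol too low.

Which number, then, is meant by the barrier? With the zero-point energy included, the calculation arrives at a barrier in electronic energy with zero-point energy above the reactant at its lowest located minimum at ωB97M-V/def2-TZVP//B3LYP-D3(BJ)/def2-SVP in the gas phase that comes to 57.2 kcal/mol. On the geometry's own level, going from electronic energy to electronic energy with zero-point energy at B3LYP-D3(BJ)/def2-SVP in the gas phase lowers the barrier, counted from the reactant at its lowest located minimum, by 2.6 kcal/mol.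

The enthalpy of activation is the difference in enthalpy between the saddle point and the reactant. For this step the calculation has a barrier in enthalpy above the reactant at its lowest located minimum at ωB97M-V/def2-TZVP//B3LYP-D3(BJ)/def2-SVP in the gas phase that comes to 57.5 kcal/mol. Alongside it, going from electronic energy to enthalpy at B3LYP-D3(BJ)/def2-SVP in the gas phase lowers the barrier, counted from the reactant at its lowest located minimum, by 2.3 kcal/mol.

Free energy comes next, as a barrier in free energy (harmonic, 1 atm) above the reactant at its lowest located minimum at ωB97M-V/def2-TZVP//B3LYP-D3(BJ)/def2-SVP in the gas phase that comes to 57.2 kcal/mol. Moving the standard state leaves a barrier in free energy (harmonic, 1 M) above the reactant at its lowest located minimum at ωB97M-V/def2-TZVP//B3LYP-D3(BJ)/def2-SVP in the gas phase that comes to 57.2 kcal/mol. Treating the low modes brings a barrier in free energy (low modes after Grimme, 1 atm) above the reactant at its lowest located minimum at ωB97M-V/def2-TZVP//B3LYP-D3(BJ)/def2-SVP in the gas phase that comes to 57.2 kcal/mol, and both changes at once bring a barrier in free energy (low modes after Grimme, 1 M) above the reactant at its lowest located minimum at ωB97M-V/def2-TZVP//B3LYP-D3(BJ)/def2-SVP in the gas phase that comes to 57.2 kcal/mol.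

What do other levels give on the same geometries? The barrier in electronic energy above the reactant at its lowest located minimum in the gas phase, always with the saddle point and the minima on both sides as optimised at B3LYP-D3(BJ)/def2-SVP, comes to 53.4 kcal/mol at B3LYP-D3(BJ)/def2-SVP, 57.1 kcal/mol at M06-2X/def2-TZVP, 56.7 kcal/mol at PBE0-D3(BJ)/def2-TZVP, 62.6 kcal/mol at ωB97X-D/def2-SVP and 59.8 kcal/mol at ωB97M-V/def2-TZVP. Taken in turn, set against B3LYP-D3(BJ)/def2-SVP, M06-2X/def2-TZVP//B3LYP-D3(BJ)/def2-SVP raises the barrier, counted from the reactant at its lowest located minimum, by 3.7 kcal/mol, both in electronic energy in the gas phase. In the same way, set against B3LYP-D3(BJ)/def2-SVP, PBE0-D3(BJ)/def2-TZVP//B3LYP-D3(BJ)/def2-SVP raises the barrier, counted from the reactant at its lowest located minimum, by 3.3 kcal/mol, both in electronic energy in the gas phase. The third comparison is this: set against B3LYP-D3(BJ)/def2-SVP, ωB97X-D/def2-SVP//B3LYP-D3(BJ)/def2-SVP raises the barrier, counted from the reactant at its lowest located minimum, by 9.2 kcal/mol, both in electronic energy in the gas phase.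

Last comes the medium. Going from the gas phase to a conductor-like polarizable continuum model of toluene at B3LYP-D3(BJ)/def2-SVP, in electronic energy, moves the barrier, counted from the reactant at its lowest located minimum, by 0.5 kcal/mol, which counts as about the same. Then going from the gas phase to a conductor-like polarizable continuum model of acetonitrile at B3LYP-D3(BJ)/def2-SVP, in electronic energy, moves the barrier, counted from the reactant at its lowest located minimum, by 0.9 kcal/mol, which counts as about the same, and going from the gas phase to the SMD (solvation model based on density) continuum model of acetonitrile at B3LYP-D3(BJ)/def2-SVP, in electronic energy, moves the barrier, counted from the reactant at its lowest located minimum, by 0.8 kcal/mol, which counts as about the same.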